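`c1ccc([C:5]#[N+:7][S-:6])cc1.COC[C:3]#[CH:8]>>COC[c:3]1[c:5](-c2ccccc2)[n:7][s:6][cH:8]1`

`c1ccc([C:5]#[N+:7][S-:6])cc1.c1coc([C:3]#[CH:8])n1>>c1ccc(-[c:5]2[n:7][s:6][cH:8][c:3]2-c2ncco2)cc1`

The pair shown is made of two reactions of a single class: each time, from left to right as drawn, a 1,3-dipolar cycloaddition of a nitrile sulfide to an alkyne.

Both reactions start from the same left-hand molecule, the nitrile sulfide `c1ccc([C:5]#[N+:7][S-:6])cc1`: a phenyl group on C5, a triple bond C5-N7, a formal positive charge on N7 and a formal negative charge on S6. The second left-hand molecule is in each case a terminal alkyne, with a triple bond C3-C8 and a hydrogen on C8: `COC[C:3]#[CH:8]` in the methoxymethyl member and `c1coc([C:3]#[CH:8])n1` in the oxazol-2-yl member. Each right-hand side is a single neutral molecule built on a five-membered isothiazole ring: `COC[c:3]1[c:5](-c2ccccc2)[n:7][s:6][cH:8]1` in the methoxymethyl member and `c1ccc(-[c:5]2[n:7][s:6][cH:8][c:3]2-c2ncco2)cc1` in the oxazol-2-yl member. The ring runs from C3 to C5, N7, S6, C8 and back to C3. The right-hand side has two bonds that the left-hand side lacks, C5-C3 and S6-C8, and these close the ring. The triple bonds C5-N7 and C3-C8 are gone as triple bonds, while each of these atom pairs stays bonded within the ring. The formal charges on N7 and S6 are gone too. The one group that is changed stands on C3. In the methoxymethyl member it is a methoxymethyl group, bonded through its methylene carbon; in the oxazol-2-yl member it is an oxazole ring, bonded through the ring carbon between its oxygen and its nitrogen. On both sides of each reaction this group sits directly on C3, an atom whose bonds change, and next to C8; on the right-hand side it also sits next to C5.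

Neither the kind of energy nor the medium changes: each number is an electronic reaction energy in the gas phase; the structures of reactants and products were optimised once, at B3LYP-D3(BJ)/def2-SVP, and both levels use them; lower means more negative or less positive, and a lower member is named only where the two differ by more than 1.0 kcal/mol; a reaction energy is, for both members, the difference between the separate, relaxed molecules of the two sides, left-hand side subtracted from right-hand side. At M06-2X/def2-TZVP the methoxymethyl member shows a reaction energy of -80.2 kcal/mol, the oxazol-2-yl member one of -81.4 kcal/mol: a difference of 1.2 kcal/mol, and the oxazol-2-yl member lies lower. At ωB97M-V/def2-TZVP the reaction energy of the methoxymethyl member is -87.1 kcal/mol and that of the oxazol-2-yl member -88.5 kcal/mol; the oxazol-2-yl member's reaction energy is the lower of the two, by 1.4 kcal/mol. Subtracting the methoxymethyl member's reaction energy from the oxazol-2-yl member's gives the energy of a formal exchange: the oxazol-2-yl member's reaction forwards, the methoxymethyl member's backwards. As the level changes, the methoxymethyl member's reaction energy shifts by -6.9 kcal/mol, the oxazol-2-yl member's by -7.1 kcal/mol; that takes the difference from -1.2 kcal/mol to -1.4 kcal/mol: a change of 0.2 kcal/mol. Within the class (434 counted pairs from 325 reactions), signs aside, the median is 7.1 kcal/mol for a reaction energy's shift and 0.2 kcal/mol for a difference's change, and 0.6 kcal/mol bounds the change in eight pairs out of ten; for the 235 pairs that can be ranked at M06-2X/def2-TZVP, the ranking at ωB97M-V/def2-TZVP is the same in 222, reversed in none and too close to call in 13; the pairs counted for the class include this pair. For a pair of the class that was not counted, the difference at ωB97M-V/def2-TZVP can be put equal to the one at M06-2X/def2-TZVP, a rule that is off by 0.6 kcal/mol or less eight times out of ten; the lower member stays the lower in 222 of 235 pairs that can be ranked; one reaction energy alone shifts by 7.1 kcal/mol in the median, at least double the 0.2 kcal/mol of a difference; what is measured is the change of level, not the error of either level. In this pair the difference changes by 0.2 kcal/mol, within the rule's 0.6 kcal/mol; at M06-2X/def2-TZVP as at ωB97M-V/def2-TZVP, the lower reaction energy belongs to the oxazol-2-yl member.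

How often such an estimate holds was counted on some computed cases of the class; for further cases it may hold less often.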